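Reactant first: `C[C@H:5]1[CH:9]=[C:4](C=O)[CH2:1][C:8]1=[O:6]`. A five-membered ring with a ketone, carbon C8 double-bonded to O6. C8 has two ring neighbours: C5, a stereocentre that carries a methyl group and one hydrogen, and C1, a plain methylene. C1 is joined to C4, and C4 carries an aldehyde group. C4 is double-bonded to C9, a ring carbon with one hydrogen, and C9 closes the ring back onto C5. So the ketone has the methyl-bearing carbon on one side, and on the other a methylene next to the aldehyde-bearing carbon.

Now the reaction as drawn: `C[C@H:5]1[CH:9]=[C:4](C=O)[CH2:1][C:8]1=[O:6]>>C/[CH:5]=[CH:9]/[C:4](C=O)=[CH2:1].[C-:8]#[O+:6]`. The ketone carbon leaves with its oxygen as carbon monoxide, `[C-:8]#[O+:6]`. C5-C8 and C1-C8 both break. C5-C9 rises to a double bond, C4-C1 rises to a double bond, C8-O6 rises to a triple bond, and C9-C4 drops to a single bond. What stays behind is an open diene running through C5, C9, C4 and C1, with the methyl on C5 and the aldehyde still on C4.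

The same two bonds break on both paths. The paths go by the name of the product: the E-alkene path ends at `C=C(C=O)/C=C/C`, the Z-alkene path at `C=C(C=O)/C=C\C`.

The forecaster reasoned that the two paths would differ only in the sense in which C5 and C1 would rotate as the ring opens. The forecaster thought that the way the methyl on C5 turns would decide the outcome. An outward turn would give the E-alkene and an inward turn would give the Z-alkene. The forecaster argued that the inward turn would push the methyl toward the aldehyde on C4 and the hydrogens on C1, though it was mistaken about the aldehyde, which points outward from the opening ring, away from the methyl. The forecaster expected that the E-alkene path would have the lower barrier, and it guessed a size for the gap as well.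

Barriers are counted from the reactant at its lowest located minimum; unless something else is named they are given in electronic energy, in the gas phase, at ωB97M-V/def2-TZVP//B3LYP-D3(BJ)/def2-SVP. The blind forecast that the E-alkene path would have the lower barrier holds: the barrier in electronic energy above the reactant at its lowest located minimum at ωB97M-V/def2-TZVP//B3LYP-D3(BJ)/def2-SVP in the gas phase on the E-alkene path, 52.9 kcal/mol, is lower than that on the Z-alkene path, 58.2 kcal/mol. On the size of the gap, the blind forecast of 4.0 kcal/mol for the gap by which the E-alkene path would lie below the other, both barriers taken in electronic energy above the reactant at its lowest located minimum at ωB97M-V/def2-TZVP//B3LYP-D3(BJ)/def2-SVP in the gas phase, came out 1.3 kcal/mol too small, which counts as a hit.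

The E-alkene path is favoured over the Z-alkene path, of the paths computed, and the barrier in electronic energy above the reactant at its lowest located minimum at ωB97M-V/def2-TZVP//B3LYP-D3(BJ)/def2-SVP in the gas phase of the Z-alkene path lies 5.3 kcal/mol above that of the E-alkene path. At the level of the geometries, the barrier in electronic energy above the reactant at its lowest located minimum at B3LYP-D3(BJ)/def2-SVP in the gas phase on the Z-alkene path, 54.9 kcal/mol, is higher than that on the E-alkene path, 49.6 kcal/mol. Now the product side of each path: the reaction energy in electronic energy between the separate, relaxed molecules of the two sides at ωB97M-V/def2-TZVP//B3LYP-D3(BJ)/def2-SVP in the gas phase on the Z-alkene path, 26.5 kcal/mol, is higher than that on the E-alkene path, 24.5 kcal/mol.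

Next the saddle points. By bond order is meant the Wiberg bond order in the IAO basis, at B3LYP-D3(BJ)/def2-SVP. The transition state is central in both paths.

Take the E-alkene saddle point. At the E-alkene transition state, C1-C8 is less advanced than C5-C8. In numbers, C5-C8 has covered 71% of the way to its product bond order at the E-alkene transition state, and C1-C8 has covered 47% of the way to its product bond order.

Take the Z-alkene saddle point next. C5-C8 has covered 63% of the way to its product bond order at the Z-alkene transition state, and C1-C8 has covered 57% of the way to its product bond order.

Now side by side. The pair of breaking bonds as a unit: the mean share of their change in bond order that the two breaking bonds have made at the E-alkene transition state, 59%, and that at the Z-alkene transition state, 60%, are about the same. Bond by bond, for C5-C8, the share of its change in bond order that C5-C8 has made at the Z-alkene transition state, 63%, is smaller than that at the E-alkene transition state, 71%. For C1-C8, the share of its change in bond order that C1-C8 has made at the Z-alkene transition state, 57%, is larger than that at the E-alkene transition state, 47%. The calculation also assigns each saddle point a synchronicity: the synchronicity at the E-alkene transition state, 0.79, is smaller than that at the Z-alkene transition state, 0.95.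

Does the share of C1-C8 at the transition state go along with the barrier here?

In this pair the lower barrier in electronic energy above the reactant at its lowest located minimum at ωB97M-V/def2-TZVP//B3LYP-D3(BJ)/def2-SVP in the gas phase goes with the smaller share of its change in bond order that C1-C8 has made at the transition state.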